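`C[C@H:3](c1cccc([N+](=O)[O-])c1)/[CH:2]=[CH:9]\[CH:1]=[CH2:6]`

I have to make H3-C6 and break H3-C3, and the step as drawn is `C[C@H:3](c1cccc([N+](=O)[O-])c1)/[CH:2]=[CH:9]\[CH:1]=[CH2:6]>>C/[C:3](c1cccc([N+](=O)[O-])c1)=[CH:2]/[CH:9]=[CH:1]\[CH3:6]`. I read the left side. C3 carries a methyl group, a benzene ring with a nitro group, H3 and C2. From C3 I walk along the chain: C2, C9, C1, C6. That is five carbons, and H3 starts on one end and finishes on the other. C6 ends up as a methyl group. The rest of the chain has to reorganise. C2-C9 drops to a single bond and C1-C6 drops to a single bond. C3-C2 rises to a double bond and C9-C1 rises to a double bond.

As drawn, from left to right, this step is a [1,5]-sigmatropic hydrogen shift.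

What I want to know is plain. How high is the saddle point of this shift? What does the energy of the product come to? How far do those numbers differ from level to level? Before any energy, I fix my terms: the level is B3LYP-D3(BJ)/def2-SVP in the gas phase, the energies are given in electronic energy and a barrier is counted from the reactant at its lowest located minimum, unless something else is named. I take the saddle point and the minima on both sides as optimised at B3LYP-D3(BJ)/def2-SVP, and every other level is a single point on those geometries.

I start with the barrier. The geometry's own level yields a 33.5 kcal/mol barrier above the reactant at its lowest located minimum, in electronic energy at B3LYP-D3(BJ)/def2-SVP in the gas phase. I keep the structures and take the first single point, which comes out as a 32.8 kcal/mol barrier above the reactant at its lowest located minimum, in electronic energy at PBE0-D3(BJ)/def2-TZVP//B3LYP-D3(BJ)/def2-SVP in the gas phase. The second single point comes out as a 38.1 kcal/mol barrier above the reactant at its lowest located minimum, in electronic energy at ωB97M-V/def2-TZVP//B3LYP-D3(BJ)/def2-SVP in the gas phase.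

Now I turn to the far end of the path and the product. Again I begin with the geometry's own level, and the calculation gives a reaction energy of -6.3 kcal/mol between the reactant and the product, each at its lowest located minimum, in electronic energy at B3LYP-D3(BJ)/def2-SVP in the gas phase. The first single point supplies a reaction energy of -6.4 kcal/mol between the reactant and the product, each at its lowest located minimum, in electronic energy at PBE0-D3(BJ)/def2-TZVP//B3LYP-D3(BJ)/def2-SVP in the gas phase. The second single point supplies a reaction energy of -4.6 kcal/mol between the reactant and the product, each at its lowest located minimum, in electronic energy at ωB97M-V/def2-TZVP//B3LYP-D3(BJ)/def2-SVP in the gas phase.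

Last, I go back to the barrier and set each single point against the geometry's own level, in the same order. How large is the first shift? With B3LYP-D3(BJ)/def2-SVP as the reference, PBE0-D3(BJ)/def2-TZVP//B3LYP-D3(BJ)/def2-SVP moves the barrier, counted from the reactant at its lowest located minimum, by no more than 0.7 kcal/mol, in electronic energy in the gas phase: the two values count as about the same. And the second shift? With B3LYP-D3(BJ)/def2-SVP as the reference, ωB97M-V/def2-TZVP//B3LYP-D3(BJ)/def2-SVP gives a barrier, counted from the reactant at its lowest located minimum, that is 4.6 kcal/mol higher, in electronic energy in the gas phase.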